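How does this diazo compound close its ring, and how high is the barrier of that step? Start with the drawing, `CCC[C:5](=[CH2:6])[C:4](C(=O)OC)=[N+:1]=[N-:2]>>CCC[C:5]1=[C:4](C(=O)OC)[N:1]=[N:2][CH2:6]1`: C4, the diazo carbon, bears the methyl ester group, and its neighbour C5 bears a propyl chain. As drawn, from left to right, this step is a 1,5-electrocyclisation of a vinyldiazo compound to a 3H-pyrazole. The reactant is an open chain with no ring. Five atoms in a row take part: N2, N1, C4, C5 and C6. N1 is bonded to C4 and carries the formal positive charge; N2 stands at the end of the diazo group and carries the formal negative charge. At the other end of the row lies C6, a methylene end joined to C5 by a double bond. One bond forms, C6-N2, between the two ends of that row. C6-C5 and C4-N1 drop to single bonds, and C5-C4 rises to a double bond. The product is a neutral five-membered ring, with C6 now a ring methylene between N2 and C5, and with the ester group and the propyl chain on the two carbons of the new double bond. Measured from the reactant at its lowest located minimum, the two barriers share one level, B3LYP-D3(BJ)/def2-SVP in the gas phase, which also gave geometries and harmonic frequencies; in this class one molecule passes through the saddle point. Zero-point energy is what a molecule's vibrations keep at absolute zero; a barrier takes in its change from starting point to saddle point. In electronic energy the barrier is 26.3 kcal/mol, with zero-point energy 25.5 kcal/mol: this step's correction comes to -0.8 kcal/mol. Four in five of 74 counted steps of the class show a correction from -1.2 kcal/mol to -0.8 kcal/mol, median -1.0 kcal/mol; this step's correction lies at the upper end of that range. A margin of 0.2 kcal/mol around the electronic barrier less 1.0 kcal/mol took in at least four in five of these steps: keep it for a further step. 26.3 kcal/mol less 1.0 kcal/mol leaves 25.3 kcal/mol; computed: 25.5 kcal/mol; the gap, 0.2 kcal/mol, lies inside the margin.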